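Look at the board with me, and you have the whole step in front of you: `c1cccc(c1)-c1c([nH]c2c1cc(F)cc2)C(N/N=C1/N(C[CH:3]=[CH2:2])C(=O)CS1)=O.Fc1ccc([C:9]#[N+:7][O-:6])cc1>>C(N1C(=O)CS/C1=N\NC(c1c(-c2ccccc2)c2c([nH]1)ccc(F)c2)=O)[C@@H:3]1[O:6][N:7]=[C:9](c2ccc(cc2)F)[CH2:2]1`. Which groups sit on the reacting atoms? C2 is a methylene end and carries no substituent. C3 is its alkene neighbour, and it bears the methylene group that ties the allyl arm to the ring nitrogen. In the other reactant, C9 bears the fluorophenyl ring and is bonded to N7, and N7 is bonded to O6.

In kind, the step is a cycloaddition of a nitrile oxide to a terminal alkene.

What has to change? Two bonds form, C2-C9 and C3-O6, while C2-C3 becomes a single bond and the C9-N7 triple bond becomes a double bond. In the product the two reactants are joined through a new ring.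

What would you expect from the structures? Let me give you a forecaster's reasoning. The forecaster was given the structures, the changing bonds, the method and what was asked, and no number. The forecaster reasoned that the carbon-carbon contact should be the shorter one at the saddle point because the nitrile oxide carbon has the larger frontier orbital coefficient. It reasoned that the contact to oxygen should be longer because C3 bears the substituent. The forecaster thought that the fluorophenyl group should change the barrier of a simple addition of this type little. It reasoned that dispersion and electrostatic contact with the large substrate in the gas phase should stabilise the transition state and lower the barrier.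

Now go to the saddle point. How far apart are the reacting atoms? The computed structure shows C2-C9 of length 2.17 Å and C3-O6 at 2.25 Å at the saddle. The forecast of 2.25 Å for C2-C9 came out 0.08 Å too long. Turning to the oxygen side, the guess of 2.40 Å for C3-O6 lay 0.15 Å too long. Beside these stand C2-C9 measuring 1.51 Å at the product end of the path and C3-O6 measuring 1.45 Å at the product end.

How much bonding do you find at the saddle point? The charges and the Wiberg bond orders come from GFN2-xTB. The new contacts appear in the calculation as C2-C9 with a bond order of 0.27 in the transition state and C3-O6 with a bond order of 0.20. The same structure has C2-C3 with a bond order of 1.68, C9-N7 with a bond order of 2.05 and N7-O6 with a bond order of 1.38.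

So how high does the barrier lie?

The origin of the geometries and energies is the neural network potential OrbMol v2. The potential was built to copy ωB97M-V with def2-TZVPD. A small network taught on like steps at the potential's target DFT level corrected both geometries and energies. Gas-phase electronic energy is meant, measured from the separate molecules. For this step you get an activation barrier of 7.1 kcal/mol. The blind guess of 10.5 kcal/mol for the barrier ended up 3.4 kcal/mol too high. The path was traced from one starting conformer.

And where does the step come out? The balance of the whole step is a -53.4 kcal/mol reaction energy between the separate, relaxed molecules of the two sides.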